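Let us start with what the forecaster has on the board: the drawn structures, the list of bonds that change, the level, the medium and the question. It has no energy, no distance and no bond order from the calculation.

So we draw what it saw: `CC(C)(C)[C@H:8]([CH:3]=[CH2:7])[S:5][C:9]#[N:4]>>CC(C)(C)/[CH:8]=[CH:3]/[CH2:7][N:4]=[C:9]=[S:5]`. In the reactant, C8 carries the tert-butyl group, the sulfur S5 and the vinyl unit made of C3 and C7. S5 is joined to C9, and C9 ends in the nitrogen N4. Reading across to the product, S5-C8 breaks and N4-C7 forms. C8-C3 rises to a double bond, and C3-C7 drops to a single bond. C9-S5 rises to a double bond as well, and N4-C9 drops from a triple to a double bond. The reacting atoms S5, C9, N4, C7, C3 and C8 form a ring of six atoms at the transition state.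

The forecaster pictured a concerted shift through that ring, with charge separation at the transition state. The forecaster reasoned that sulfur would be a good leaving group and that the allyl fragment could carry partial cationic character. It expected the tert-butyl group to stabilise positive charge at C8 and thereby ease the bond-breaking part. It expected both distances at the transition state to lie beyond their normal bonded values, and it wrote down one value for each.

The forecaster argued that a trans-disubstituted alkene and an isothiocyanate linkage should make the step exothermic, and that this should pull the transition state toward the reactant side. It judged that the extent of bond reorganization would keep the transition state near the middle, and it called it central. For the barrier, the forecaster reasoned from allylic thiocyanate shifts of this kind. It assumed that the alkyl substituent would lower the cost a little, and it settled on one figure in electronic energy.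

Now we turn to the calculation, and we take the new bond first. We anchor it at the far end of the path, with an N4-C7 distance of 1.43 Å at the product end of the path. The calculation finds an N4-C7 distance of 2.19 Å at the transition state. The forecast of 2.25 Å for N4-C7 came out 0.06 Å too long, which counts as a hit.

Then the bond that is breaking. Our starting point is an S5-C8 distance of 1.90 Å at the reactant end of the path. The optimised structure has an S5-C8 distance of 2.67 Å at the transition state, and the forecast of 2.45 Å for S5-C8 came out 0.22 Å too short.

We leave the distances now and look at the electrons, and charges are IAO charges and bond orders are Wiberg bond orders in the IAO basis, at B3LYP-D3(BJ)/def2-SVP. The two bonds we have just measured carry a bond order of 0.27 for N4-C7 at the transition state and a bond order of 0.29 for S5-C8. Around C3 stand a bond order of 1.47 for C8-C3 and a bond order of 1.48 for C3-C7. Around C9 stand a bond order of 1.50 for C9-S5 and a bond order of 2.42 for N4-C9.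

We can put these on a common scale. N4-C7 has covered 28% of the way to its product bond order, and S5-C8 has covered 68% of the way to its product bond order. The two forming and breaking bonds have made 48% of their change in bond order on average, and the computed structure has a synchronicity of 0.58 at the transition state. The blind forecast that the transition state would be central holds: this is a central transition state.

That leaves the energy, and we write the convention on the board: energies are given in electronic energy at M06-2X/def2-TZVP//B3LYP-D3(BJ)/def2-SVP in the gas phase, unless something else is named, and a barrier is counted from the minimum at the reactant end of the path. We begin with the two ends of the path, which are separated by a -7.0 kcal/mol reaction energy in electronic energy between the minima at the two ends of the path at M06-2X/def2-TZVP//B3LYP-D3(BJ)/def2-SVP in the gas phase. Last comes the height of the climb.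

With the saddle point and the minima on both sides kept as optimised at B3LYP-D3(BJ)/def2-SVP, the barrier in electronic energy above the minimum at the reactant end of the path in the gas phase comes to 15.6 kcal/mol at B3LYP-D3(BJ)/def2-SVP, 16.1 kcal/mol at B3LYP-D3(BJ)/def2-TZVP, 19.6 kcal/mol at PBE0-D3(BJ)/def2-TZVP, 23.4 kcal/mol at ωB97X-D/def2-TZVP and 23.4 kcal/mol at M06-2X/def2-TZVP. The blind forecast of 25.0 kcal/mol for the barrier in electronic energy above the minimum at the reactant end of the path at M06-2X/def2-TZVP//B3LYP-D3(BJ)/def2-SVP in the gas phase came out 1.6 kcal/mol too high, which counts as a hit.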